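Bonds to sort out in `CC(=O)/[CH:7]=[N+:4](/C)[O-:8].CO[C:5]#[CH:6]>>CO[C:5]1=[CH:6][C@@H:7](C(C)=O)[N:4](C)[O:8]1`: C7-C6 and O8-C5 have to form, and no bond is drawn as breaking. C7-N4 drops to a single bond, and C6-C5 goes from a triple bond to a double bond. As drawn, from left to right, this step is a 1,3-dipolar cycloaddition of a nitrone to an alkyne. Reading the left side: C7 carries one hydrogen and the acetyl group, N4 carries the methyl group and a formal positive charge, and O8 carries a formal negative charge. On the alkyne `[CH:6]#[C:5]OC`, C5 bears the methoxy group and C6 the terminal hydrogen. C7 gets joined to C6 and O8 to C5, so a five-membered ring closes, made of C5, C6, C7, N4 and O8, with the methoxy group still on C5 and the acetyl group still on C7. Product: `COC1=C[C@@H](C(C)=O)N(C)O1`.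

The geometries come from B3LYP-D3(BJ)/def2-SVP in gas phase: the saddle point and the minima on both sides were optimised there, and every other level in these notes is a single point on those structures. At the saddle point the reacting atoms form a ring of five atoms, and the carbonyl group on C7 is s-trans.

Open questions for myself: how high is the barrier at the geometry's own level, what do the other levels give for this one saddle point, and how far does each land from that first number?

Convention for these notes: unless something else is named, an energy here is an electronic energy at B3LYP-D3(BJ)/def2-SVP in the gas phase and a barrier is counted from the separated molecules. The calculation gives a barrier of 5.7 kcal/mol at B3LYP-D3(BJ)/def2-SVP in the gas phase, in electronic energy, above the separated molecules. The step as a whole comes with a -57.2 kcal/mol reaction energy at B3LYP-D3(BJ)/def2-SVP in the gas phase, in electronic energy, between the separate, relaxed molecules of the two sides.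

Now the other levels, one at a time. The first single point changes both the functional and the basis set. For this nitrone and alkyne, the single points yield a barrier of 7.2 kcal/mol at M06-2X/6-31G(d)//B3LYP-D3(BJ)/def2-SVP in the gas phase, in electronic energy, above the separated molecules. The two sides of the step come to a -65.4 kcal/mol reaction energy at M06-2X/6-31G(d)//B3LYP-D3(BJ)/def2-SVP in the gas phase, in electronic energy, between the separate, relaxed molecules of the two sides. With B3LYP-D3(BJ)/def2-SVP as the reference, M06-2X/6-31G(d)//B3LYP-D3(BJ)/def2-SVP gives a barrier, counted from the separated molecules, that is 1.5 kcal/mol higher, in electronic energy in the gas phase.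

The second single point keeps that functional and takes another basis set. The single points here return a barrier of 11.3 kcal/mol at M06-2X/def2-TZVP//B3LYP-D3(BJ)/def2-SVP in the gas phase, in electronic energy, above the separated molecules. Between the two sides of the step stands a -58.6 kcal/mol reaction energy at M06-2X/def2-TZVP//B3LYP-D3(BJ)/def2-SVP in the gas phase, in electronic energy, between the separate, relaxed molecules of the two sides. With B3LYP-D3(BJ)/def2-SVP as the reference, M06-2X/def2-TZVP//B3LYP-D3(BJ)/def2-SVP gives a barrier, counted from the separated molecules, that is 5.6 kcal/mol higher, in electronic energy in the gas phase.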